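In `Clc1ccccc1[C:4]#[N+:3][S-:5].FC(F)(F)[C:1]#[CH:6]>>FC(F)(F)[c:1]1[c:4](-c2ccccc2Cl)[n:3][s:5][cH:6]1` two bonds have to be made, C4-C1 and S5-C6, and two triple bonds, C4-N3 and C1-C6, have to give up their triple character.

The step drawn here, read from left to right, is a 1,3-dipolar cycloaddition of a nitrile sulfide to an alkyne.

The nitrile sulfide, `[S-:5][N+:3]#[C:4]c1ccccc1Cl`, is an open chain of three heavy atoms, C4, N3 and S5. C4 is triply bonded to N3, N3 carries a formal positive charge, and S5, singly bonded to N3, carries a formal negative charge. Beyond the chain, C4 bears a six-membered phenyl ring, and a chlorine atom stands on the ring carbon next to the one joined to C4. The alkyne, `[CH:6]#[C:1]C(F)(F)F`, has two carbons, C1 and C6, joined by a triple bond. C1 bears the trifluoromethyl group, and C6, the terminal carbon, bears a single hydrogen. The two ends of the chain are the atoms that take new partners: C4 is paired with C1, and S5 is paired with C6. N3, in the middle of the chain, takes no new partner. The pairing puts the carbon with the chlorophenyl ring next to the carbon with the trifluoromethyl group, and sulfur next to the carbon with the hydrogen. The reaction as drawn gives this one orientation of the alkyne; the other orientation lies outside this account. The product, `FC(F)(F)[c:1]1[cH:6][s:5][n:3][c:4]1-c1ccccc1Cl`, is new in its five-membered ring of S5, N3, C4, C1 and C6, in which C4 bears the chlorophenyl ring, C1 bears the trifluoromethyl group, C6 bears its hydrogen, and the drawn structure carries no formal charges.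

Electronic energies in the gas phase, barriers from the separated molecules; both levels on geometries from B3LYP-D3(BJ)/def2-SVP. 2.7 kcal/mol at B3LYP-D3(BJ)/def2-SVP, 6.1 kcal/mol at ωB97M-V/def2-TZVP: this step's barrier moves by +3.4 kcal/mol between the two. In its class, 298 steps computed alike, the same change comes to +3.9 kcal/mol in the median and to between +3.2 kcal/mol and +5.3 kcal/mol in eight of ten: this step lies inside that span. What to allow for on a next step of this class computed alike: 1.4 kcal/mol around the barrier at B3LYP-D3(BJ)/def2-SVP with the class's median added, as in eight of ten or more of these steps. Held against this step: the sum, 6.6 kcal/mol, lies 0.5 kcal/mol from the barrier at ωB97M-V/def2-TZVP, 6.1 kcal/mol: inside the allowance.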